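In `CO/[C:5](=[N:6]\C)[N-:7][N+:9]#[C:8]c1cccc(C#N)c1>>CO[c:5]1[n:6](C)[c:8](-c2cccc(C#N)c2)[n:9][n:7]1` the one bond to be made is C8-N6, and no bond is drawn as broken. The step drawn here, read from left to right, is a ring closure of an N-imidoyl nitrile imine to a 4H-1,2,4-triazole. The reactant is a neutral open-chain molecule that carries two formal charges, a negative one on N7 and a positive one on N9. Its backbone runs from C5 through N7 and N9 to C8. C5 carries a methoxy group and is joined to N7 by a single bond and to N6 by a double bond. N6 carries a methyl group. C8 is joined to N9 by a triple bond and carries a phenyl ring, and that ring bears a cyano group meta to C8. The product is a neutral molecule with no formal charges, built on a five-membered ring of two carbons and three nitrogens. Around this ring the atoms stand in the sequence C5, N6, C8, N9, N7. The new bond C8-N6 closes the ring and gives N6 three neighbours: C5, C8 and the methyl carbon. N7 and N9 carry no substituent in either structure. In a drawing of the product with localised bonds, C5-N6 drops to a single bond, N7-C5 rises to a double bond, and C8-N9 changes from a triple to a double bond. Both levels are run on one set of geometries, from B3LYP-D3(BJ)/def2-SVP; reaction energies are differences between the reactant and the product, each at its lowest located minimum; the comparison is of electronic energies in the gas phase. This step's reaction energy is -49.6 kcal/mol at B3LYP/def2-SVP and -52.4 kcal/mol at B3LYP-D3(BJ)/def2-SVP: a shift of -2.8 kcal/mol. In this class, with 65 steps counted, shifts run from -3.2 kcal/mol to -1.8 kcal/mol in eight cases of ten, with a median of -2.8 kcal/mol; this step is among those counted and lies inside that span. Given a further step of the class, take 2.8 kcal/mol off its reaction energy at B3LYP/def2-SVP to estimate the one at B3LYP-D3(BJ)/def2-SVP; 1.0 kcal/mol is the margin, that span's farthest reach from its median; the margin tells how well the one level can stand in for the other in this class, not how accurate either is. On this step -49.6 kcal/mol less 2.8 kcal/mol gives -52.4 kcal/mol, which is the value computed at B3LYP-D3(BJ)/def2-SVP to the tenth; taken over unchanged, the value at B3LYP/def2-SVP would lie 2.8 kcal/mol from the one at B3LYP-D3(BJ)/def2-SVP. This step's reaction energy is better taken from ωB97M-V/def2-TZVP, which on the same geometries gives -60.2 kcal/mol.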